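`CC(C)[C:5](=[O:9])[CH:6]=[C:4]=[O:8].C[C:2]#[C:1]C`

The drawn structures place an isopropyl group on C5, beside its carbonyl oxygen O9, and a methyl group on each of the alkyne carbons C1 and C2. C6 stands between C5 and the ketene carbon C4, which carries O8. The reaction as drawn is `CC(C)[C:5](=[O:9])[CH:6]=[C:4]=[O:8].C[C:2]#[C:1]C>>CC(C)[c:5]1[o:9][c:2](C)[c:1](C)[c:4](=[O:8])[cH:6]1`. Two bonds form, O9-C2 and C4-C1. In the drawn product, C5-C6 gains double-bond character, C4-C6 and C5-O9 lose it, and C1-C2 drops from a triple to a double bond. The product `Cc1oc(C(C)C)cc(=O)c1C` holds a six-membered ring with one ring oxygen. The step drawn here, read from left to right, is a [4+2] cycloaddition of an alpha-oxoketene with an alkyne to a 4H-pyran-4-one.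

From these structures, the ketene carbon C4 should be the most electrophilic site. The forecaster reasoned that C1 of the alkyne would attack C4 first, and it expected O9 to close onto C2 only once C2 had gained cationic character. The forecaster pictured a path in two stages, with the closure at O9 as a later phase. The forecaster judged that the saddle would lie central, since C4-C1 should be partly formed while O9-C2 would have scarcely begun. The forecaster reasoned that an unactivated internal alkyne would be a poor partner, and it made its estimate of the barrier from that.

For the numbers along the path, energies are given in electronic energy at B3LYP-D3(BJ)/def2-SVP in the gas phase, unless something else is named, and a barrier is counted from the complex of the two partners. The bond orders are of Wiberg's kind, in the IAO basis and the charges are IAO charges. The bonds to watch are C4-C1 and O9-C2. 26% into the stretch of the path in which the bonds change, the electronic energy at B3LYP-D3(BJ)/def2-SVP in the gas phase stands at 19.4 kcal/mol above the complex of the two partners; O9-C2 is 2.41 Å long (bond order 0.07), C4-C1 is 2.06 Å long (0.31).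

Where does the transition state lie? The transition state comes at 35% of the stretch of the path in which the bonds change. The blind forecast that the transition state would be central does not hold: judged by how far the bond changes have come at the transition state, 27% on average (under 40% early, over 60% late), the transition state is early; the per cent of the stretch says where it lies on the way, which is another measure.

How high is the saddle? The calculation gives a barrier in electronic energy above the complex of the two partners at ωB97M-V/def2-TZVP//B3LYP-D3(BJ)/def2-SVP in the gas phase that comes to 26.2 kcal/mol. On the path itself, the profile shows a barrier in electronic energy above the complex of the two partners at B3LYP-D3(BJ)/def2-SVP in the gas phase that comes to 20.2 kcal/mol. The blind forecast of 22.0 kcal/mol for the barrier in electronic energy above the complex of the two partners at B3LYP-D3(BJ)/def2-SVP in the gas phase lies 1.8 kcal/mol over the calculated value and counts as a hit.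

Do the two new bonds change together or one after the other? The blind forecast that C4-C1 would change before O9-C2 along the path holds: along the path O9-C2 lags behind C4-C1. C4-C1 reaches half of its change at 39% of the stretch of the path in which the bonds change, and O9-C2 reaches half of its change at 66% of that stretch.

Now the shape of the path. The blind forecast that the path would run in two stages does not hold: the path runs in one stage.

Beyond the saddle, O9-C2 and C4-C1 are the bonds to read again. 76% into the stretch of the path in which the bonds change, the electronic energy at B3LYP-D3(BJ)/def2-SVP in the gas phase stands at 1.6 kcal/mol above the complex of the two partners; O9-C2 is 1.84 Å long (bond order 0.67), C4-C1 is 1.55 Å long (0.91). At 76% of that stretch the path is not yet at its end: the energy there lies 56.5 kcal/mol above the minimum at the product end of the path. The whole path shows a reaction energy in electronic energy between the minima at the two ends of the path at B3LYP-D3(BJ)/def2-SVP in the gas phase that comes to -54.9 kcal/mol.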